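Only the drawn structures, the list of changing bonds and the setting of the calculation lay before the forecaster, and none of the calculated numbers. The drawing is `CO[C:8]1=[C:4](C)[C@H:1]2CC[C@@H:6]1[C:7]2=[O:5]>>CO[C:8]1=[CH:6]CC[CH:1]=[C:4]1C.[C-:7]#[O+:5]`. As drawn, from left to right, this step is a cheletropic loss of carbon monoxide from a cyclic ketone to a diene.

Start with the reactant. C7 carries O5 as a carbonyl group and bridges C1 and C6, the two ring-junction carbons. Between those two carbons runs a pair of methylene groups on one side. On the other side stand C4 and C8, joined by a double bond. C4 bears a methyl group and C8 bears a methoxy group. Two bonds must break, C1-C7 and C6-C7, so C7 leaves with O5 as carbon monoxide. A six-membered ring stays behind: C1-C4 rises to a double bond, C8-C6 rises to a double bond, and C4-C8 drops to a single bond, while in the departing carbon monoxide C7-O5 rises to a triple bond.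

From this drawing the forecaster reasoned that the step should be easy. It expected a very stable small molecule and a new conjugated diene to pull the reaction along. It judged that the barrier should be low. It concluded that the transition state should stand early on the path. The forecaster argued that the methoxy group on C8 should help its neighbour C6 let go of C7. It thought that the methyl group on C4 would be a weaker donor and that C1 should hold on to C7 for longer. It expected a moderate stretch in C1-C7 and a somewhat longer C6-C7.

Now for the calculation, starting with what the step costs. Energies are given in electronic energy at ωB97M-V/def2-TZVP//B3LYP-D3(BJ)/def2-SVP in the gas phase, unless something else is named, and a barrier is counted from the reactant at its lowest located minimum. The loss of carbon monoxide from this ketone comes out at a barrier in electronic energy above the reactant at its lowest located minimum at ωB97M-V/def2-TZVP//B3LYP-D3(BJ)/def2-SVP in the gas phase that comes to 37.0 kcal/mol. The blind forecast of 16.0 kcal/mol for the barrier in electronic energy above the reactant at its lowest located minimum at ωB97M-V/def2-TZVP//B3LYP-D3(BJ)/def2-SVP in the gas phase came out 21.0 kcal/mol too low. Setting the two sides of the reaction against each other, the calculation finds a reaction energy in electronic energy between the separate, relaxed molecules of the two sides at ωB97M-V/def2-TZVP//B3LYP-D3(BJ)/def2-SVP in the gas phase that comes to 4.6 kcal/mol. On the route between them, the path runs in one stage, and the saddle point carries a single imaginary frequency of 500i cm-1.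

Next come the two bonds that must break. The starting ketone has a C1-C7 distance of 1.54 Å at the reactant end of the path and a C6-C7 distance of 1.55 Å. At the saddle point the optimised structure has a C1-C7 distance of 2.01 Å at the transition state. The forecast of 2.05 Å for C1-C7 came out 0.04 Å too long, which counts as a hit. Its partner on the other side of C7 shows a C6-C7 distance of 2.12 Å. The forecast of 2.20 Å for C6-C7 came out 0.08 Å too long, which counts as a hit.

The remaining questions concern how the electrons are shared at that point. Bond orders are Wiberg bond orders in the IAO basis and charges are IAO charges, at B3LYP-D3(BJ)/def2-SVP. The two bonds to C7 stand at a C1-C7 bond order of 0.45 at the transition state and a C6-C7 bond order of 0.39. The carbonyl group shows a C7-O5 bond order of 2.18, and C7 itself goes from C7 with a charge of 0.40 e at the reactant end of the path to C7 with a charge of 0.18 e at the transition state. The ring that becomes the diene has a C1-C4 bond order of 1.34, a C8-C6 bond order of 1.33 and a C4-C8 bond order of 1.31.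

What remains is the motion across the saddle point and the position of that point on the path. Of the stretching of the two breaking bonds in the imaginary mode, C1-C7 makes up 62%. C1-C7 stands at 52% of its change in bond order at the transition state, and C6-C7 stands at 58% of its change in bond order. On average the two breaking bonds stand at 55% of their change in bond order. The blind forecast that the transition state would be early does not hold: the saddle point is central.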